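I begin with the bonds, reading them off this drawing: `Cl[C:6]#[N+:5][O-:2].N#CC/[N:4]=[CH:3]/c1ccccc1>>N#CC[N:4]1[C:6](Cl)=[N:5][O:2][C@H:3]1c1ccccc1`. C6-N4 forms. O2-C3 forms. N4-C3 drops to a single bond. C6-N5 is drawn triple on the left and double on the right. Nothing in the drawing is cut outright. The new ring holds five atoms: N4, C6, N5, O2 and C3. Chlorine stays on C6, the phenyl group stays on C3, and the cyanomethyl group stays on N4. The step drawn here, read from left to right, is a 1,3-dipolar cycloaddition of a nitrile oxide to an imine.

Now I have one saddle point and several possible numbers for it. Which kind of energy do I quote? Where do I put the zero? How far apart do those choices land? I fix my convention: unless something else is named, an energy here is an electronic energy at ωB97M-V/def2-TZVP on geometries from B3LYP-D3(BJ)/def2-SVP in the gas phase, and a barrier is counted from the separated molecules. On that convention the saddle point carries a barrier of 6.8 kcal/mol in electronic energy above the separated molecules at ωB97M-V/def2-TZVP//B3LYP-D3(BJ)/def2-SVP in the gas phase. That is my base number.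

I go through the kinds of energy in turn. First I get a barrier of 7.4 kcal/mol in electronic energy with zero-point energy above the separated molecules at ωB97M-V/def2-TZVP//B3LYP-D3(BJ)/def2-SVP in the gas phase. Next the saddle point carries a barrier of 6.6 kcal/mol in enthalpy above the separated molecules at ωB97M-V/def2-TZVP//B3LYP-D3(BJ)/def2-SVP in the gas phase.

The free energy of activation is the free-energy difference between the saddle point and the starting state, the quantity that enters the rate constant in transition state theory. The calculation places the saddle point at a barrier of 21.2 kcal/mol in free energy (harmonic, 1 atm) above the separated molecules at ωB97M-V/def2-TZVP//B3LYP-D3(BJ)/def2-SVP in the gas phase. Going from electronic energy to free energy (harmonic, 1 atm) at B3LYP-D3(BJ)/def2-SVP in the gas phase raises the barrier, counted from the separated molecules, by 14.4 kcal/mol. I change the treatment of the low modes next. With that treatment I reach a barrier of 20.6 kcal/mol in free energy (low modes after Grimme, 1 atm) above the separated molecules at ωB97M-V/def2-TZVP//B3LYP-D3(BJ)/def2-SVP in the gas phase. Then I change the standard state. For the harmonic treatment I now have a barrier of 19.3 kcal/mol in free energy (harmonic, 1 M) above the separated molecules at ωB97M-V/def2-TZVP//B3LYP-D3(BJ)/def2-SVP in the gas phase. For the low-mode treatment I have a barrier of 18.7 kcal/mol in free energy (low modes after Grimme, 1 M) above the separated molecules at ωB97M-V/def2-TZVP//B3LYP-D3(BJ)/def2-SVP in the gas phase.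

So far every count starts at the separated molecules. The two partners also form a complex, and that minimum is a starting point of its own. From that complex, the calculation has a barrier of 14.2 kcal/mol in electronic energy above the complex of the two partners at ωB97M-V/def2-TZVP//B3LYP-D3(BJ)/def2-SVP in the gas phase. I note the free-energy count from the same zero as well: a barrier of 17.4 kcal/mol in free energy (harmonic, 1 atm) above the complex of the two partners at ωB97M-V/def2-TZVP//B3LYP-D3(BJ)/def2-SVP in the gas phase. Counted from the complex of the two partners the barrier in electronic energy at B3LYP-D3(BJ)/def2-SVP in the gas phase is 8.9 kcal/mol higher than counted from the separated molecules. Keep basis-set superposition in mind: with a double-zeta basis, partners that sit close use each other's basis functions, so the complex and the saddle point both come out a few kcal/mol too low relative to the separated molecules.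

Last, I look at where the step leads. The product is `N#CCN1C(Cl)=NO[C@H]1c1ccccc1`. The step has a reaction energy in electronic energy between the minima at the two ends of the path at ωB97M-V/def2-TZVP//B3LYP-D3(BJ)/def2-SVP in the gas phase that comes to -43.2 kcal/mol. I also note a reaction energy in electronic energy between the minima at the two ends of the path at B3LYP-D3(BJ)/def2-SVP in the gas phase that comes to -36.1 kcal/mol.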